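Start with the selenium atom of `C[Se@:5](=[O:7])[CH2:3][CH2:9]c1cccc(F)c1`. Se5 carries a methyl group, the oxygen O7 drawn with a double bond, and the methylene carbon C3. Joined to C3 is C9, which bears a phenyl ring with fluorine in the meta position, and also the hydrogen H9. So the oxygen on selenium and a hydrogen on the benzylic carbon belong to one short chain of atoms: O7, Se5, C3, C9, H9.

The step as drawn is `C[Se@:5](=[O:7])[CH2:3][CH2:9]c1cccc(F)c1>>C[Se:5][OH:7].Fc1cccc([CH:9]=[CH2:3])c1`.

As drawn, from left to right, this step is a selenoxide syn elimination.

Reading the two sides against each other, H9-C9 breaks, H9-O7 forms and C3-Se5 breaks. C9-C3 rises to a double bond in the alkene `C=Cc1cccc(F)c1`, Se5-O7 drops to a single bond, and the selenium leaves as `C[Se]O`, with the methyl group still in place.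

The saddle point and the minima on both sides were optimised at B3LYP-D3(BJ)/def2-SVP, and every other level here is a single point on those structures. That leaves plain questions for a chemist who has to quote a figure. How high is the barrier at the level of the geometry? What do the other levels give for this same saddle point? How far apart do those figures lie?

In what follows, barriers are counted from the reactant at its lowest located minimum; unless something else is named they are given in electronic energy, in the gas phase, at B3LYP-D3(BJ)/def2-SVP. For this step, the calculation arrives at a barrier in electronic energy above the reactant at its lowest located minimum at B3LYP-D3(BJ)/def2-SVP in the gas phase that comes to 18.3 kcal/mol. The single points open with a barrier in electronic energy above the reactant at its lowest located minimum at B3LYP-D3(BJ)/def2-TZVP//B3LYP-D3(BJ)/def2-SVP in the gas phase that comes to 20.5 kcal/mol. Next in line is a barrier in electronic energy above the reactant at its lowest located minimum at M06-2X/6-31G(d)//B3LYP-D3(BJ)/def2-SVP in the gas phase that comes to 23.5 kcal/mol. Beside it stands a barrier in electronic energy above the reactant at its lowest located minimum at M06-2X/def2-TZVP//B3LYP-D3(BJ)/def2-SVP in the gas phase that comes to 23.7 kcal/mol. The list closes with a barrier in electronic energy above the reactant at its lowest located minimum at ωB97M-V/def2-TZVP//B3LYP-D3(BJ)/def2-SVP in the gas phase that comes to 24.6 kcal/mol.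

Now the balance of the whole step, taken over the same five levels. The two sides of the equation come out with a 1.6 kcal/mol reaction energy in electronic energy between the separate, relaxed molecules of the two sides at B3LYP-D3(BJ)/def2-SVP in the gas phase. The next entry is a 1.5 kcal/mol reaction energy in electronic energy between the separate, relaxed molecules of the two sides at B3LYP-D3(BJ)/def2-TZVP//B3LYP-D3(BJ)/def2-SVP in the gas phase. Then there is a 1.9 kcal/mol reaction energy in electronic energy between the separate, relaxed molecules of the two sides at M06-2X/6-31G(d)//B3LYP-D3(BJ)/def2-SVP in the gas phase. After it comes a 0.9 kcal/mol reaction energy in electronic energy between the separate, relaxed molecules of the two sides at M06-2X/def2-TZVP//B3LYP-D3(BJ)/def2-SVP in the gas phase. The closing entry is a 2.0 kcal/mol reaction energy in electronic energy between the separate, relaxed molecules of the two sides at ωB97M-V/def2-TZVP//B3LYP-D3(BJ)/def2-SVP in the gas phase.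

Back to the barrier, for the gaps to the starting figure, in the same order as before. Going from B3LYP-D3(BJ)/def2-SVP to B3LYP-D3(BJ)/def2-TZVP//B3LYP-D3(BJ)/def2-SVP, in electronic energy in the gas phase, raises the barrier, counted from the reactant at its lowest located minimum, by 2.2 kcal/mol. Then, going from B3LYP-D3(BJ)/def2-SVP to M06-2X/6-31G(d)//B3LYP-D3(BJ)/def2-SVP, in electronic energy in the gas phase, raises the barrier, counted from the reactant at its lowest located minimum, by 5.2 kcal/mol. After that, going from B3LYP-D3(BJ)/def2-SVP to M06-2X/def2-TZVP//B3LYP-D3(BJ)/def2-SVP, in electronic energy in the gas phase, raises the barrier, counted from the reactant at its lowest located minimum, by 5.4 kcal/mol. Finally, going from B3LYP-D3(BJ)/def2-SVP to ωB97M-V/def2-TZVP//B3LYP-D3(BJ)/def2-SVP, in electronic energy in the gas phase, raises the barrier, counted from the reactant at its lowest located minimum, by 6.3 kcal/mol.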